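Bonds to make, in `C/[CH:4]=[CH:6]\[CH:7]=[CH2:8].FC(F)(F)c1cccc([CH:9]=[O:2])c1>>C[C@@H:4]1[CH:6]=[CH:7][CH2:8][C@H:9](c2cccc(C(F)(F)F)c2)[O:2]1`: C8-C9 and C4-O2. Nothing in the drawing breaks outright. C9-O2 drops to a single bond, C6-C4 and C8-C7 each drop to a single bond, and C7-C6 rises to a double bond. The diene brings its two ends, C4 and C8; the aldehyde brings C9 and O2. C4 carries the methyl group, and C9 carries the aryl ring with its trifluoromethyl group. The product ring holds O2, C4, C6, C7, C8 and C9, six atoms, with the remaining double bond between C6 and C7.

The step drawn here, read from left to right, is a hetero-Diels-Alder reaction of a diene with a heterodienophile.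

The saddle point and the minima on both sides were optimised at B3LYP-D3(BJ)/def2-SVP in gas phase. At the saddle point the reacting atoms form a ring of six atoms, and its shape is exo. Every other level here is a single point on those structures. How high is the barrier between these two sides? How far does that number differ from level to level, with the structures held as they are?

For these notes, what follows is electronic energy at B3LYP-D3(BJ)/def2-SVP in the gas phase, with each barrier counted from the separated molecules, wherever nothing else is named.

The first of the other levels keeps the basis set of the geometry's own level. Set against B3LYP-D3(BJ)/def2-SVP, B3LYP/def2-SVP//B3LYP-D3(BJ)/def2-SVP raises the barrier, counted from the separated molecules, by 9.6 kcal/mol; both barriers are in electronic energy in the gas phase. The next one goes back to the functional name of the geometry's own level and changes the basis set. Set against B3LYP-D3(BJ)/def2-SVP, B3LYP-D3(BJ)/6-31G(d)//B3LYP-D3(BJ)/def2-SVP moves the barrier, counted from the separated molecules, by 0.8 kcal/mol: the two values count as about the same; both barriers are in electronic energy in the gas phase. Then comes a second functional with that basis set. Set against B3LYP-D3(BJ)/def2-SVP, M06-2X/6-31G(d)//B3LYP-D3(BJ)/def2-SVP raises the barrier, counted from the separated molecules, by 2.5 kcal/mol; both barriers are in electronic energy in the gas phase. Last on the list is that second functional with a third basis set. Set against B3LYP-D3(BJ)/def2-SVP, M06-2X/def2-TZVP//B3LYP-D3(BJ)/def2-SVP raises the barrier, counted from the separated molecules, by 5.6 kcal/mol; both barriers are in electronic energy in the gas phase.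

Now the barriers themselves, in that order of levels. Keeping the structures of the saddle point and of the minima on both sides as B3LYP-D3(BJ)/def2-SVP gave them, the barrier in electronic energy above the separated molecules in the gas phase is 23.7 kcal/mol at B3LYP-D3(BJ)/def2-SVP, 33.3 kcal/mol at B3LYP/def2-SVP, 22.9 kcal/mol at B3LYP-D3(BJ)/6-31G(d), 26.2 kcal/mol at M06-2X/6-31G(d) and 29.3 kcal/mol at M06-2X/def2-TZVP.

Next, the two ends of the step, product against separate reactants, in the same order. The geometry's own level returns a reaction energy of -24.7 kcal/mol at B3LYP-D3(BJ)/def2-SVP in the gas phase, in electronic energy, between the separate, relaxed molecules of the two sides. The first of the other levels brings a reaction energy of -17.9 kcal/mol at B3LYP/def2-SVP//B3LYP-D3(BJ)/def2-SVP in the gas phase, in electronic energy, between the separate, relaxed molecules of the two sides. The next entry is a reaction energy of -24.5 kcal/mol at B3LYP-D3(BJ)/6-31G(d)//B3LYP-D3(BJ)/def2-SVP in the gas phase, in electronic energy, between the separate, relaxed molecules of the two sides. The second functional with that basis set brings a reaction energy of -32.1 kcal/mol at M06-2X/6-31G(d)//B3LYP-D3(BJ)/def2-SVP in the gas phase, in electronic energy, between the separate, relaxed molecules of the two sides. With the third basis set, the step comes out at a reaction energy of -27.4 kcal/mol at M06-2X/def2-TZVP//B3LYP-D3(BJ)/def2-SVP in the gas phase, in electronic energy, between the separate, relaxed molecules of the two sides.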